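As drawn, the diazo compound `COC(=O)[C:2](C)=[N+:5]=[N-:7]` carries a methyl group and a methyl ester group on its carbon terminus C2, which is joined through N5 to the terminal nitrogen N7. Its partner `N#C[C:1]#[CH:4]` is an alkyne with a cyano group on C1 and only a hydrogen on C4. In the product `COC(=O)[C@:2]1(C)[N:5]=[N:7][CH:4]=[C:1]1C#N` a five-membered ring has closed. C2-C1 forms and N7-C4 forms, and C2 ends as a quaternary carbon that still bears methyl and ester.

From these structures the forecaster reasoned that the diazo carbon is the nucleophilic end of the dipole and, mistakenly, that the cyano group makes C1 the more electrophilic alkyne carbon, when in fact that group makes the far carbon C4 the more electrophilic one. It reasoned that the ester group takes away some nucleophilicity from C2, which should raise the barrier, and that the activated alkyne would compensate. For the reaction energy the forecaster argued that two pi bonds become two sigma bonds and that the dipole loses its charge separation. The forecaster thought that the quaternary C2 would cap the energy release.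

A convention is needed at this point: unless something else is named, an energy here is an electronic energy at ωB97M-V/def2-TZVP on geometries from B3LYP-D3(BJ)/def2-SVP in the gas phase, and a barrier is counted from the separated molecules. For the saddle point, in which the ester carbonyl group is s-cis to the C2-N5 double bond and the reacting atoms form a ring of five, the calculation gives a barrier of 13.9 kcal/mol in electronic energy above the separated molecules at ωB97M-V/def2-TZVP//B3LYP-D3(BJ)/def2-SVP in the gas phase. On this quantity, the blind forecast of 13.5 kcal/mol for the barrier in electronic energy above the separated molecules at ωB97M-V/def2-TZVP//B3LYP-D3(BJ)/def2-SVP in the gas phase lies 0.4 kcal/mol under the calculated value and counts as a hit. The blind forecast of -41.0 kcal/mol for the reaction energy in electronic energy between the separate, relaxed molecules of the two sides at ωB97M-V/def2-TZVP//B3LYP-D3(BJ)/def2-SVP in the gas phase lies 8.3 kcal/mol over the calculated value.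

The same saddle point can be quoted in other kinds of energy. With the vibrational ground state included, going from electronic energy to electronic energy with zero-point energy at B3LYP-D3(BJ)/def2-SVP in the gas phase moves the barrier, counted from the separated molecules, by 0.7 kcal/mol, which counts as about the same. The thermal step is next: going from electronic energy to enthalpy at B3LYP-D3(BJ)/def2-SVP in the gas phase moves the barrier, counted from the separated molecules, by 0.1 kcal/mol, which counts as about the same. The free energy is a different matter, and the computed result is a barrier of 26.0 kcal/mol in free energy (harmonic, 1 atm) above the separated molecules at ωB97M-V/def2-TZVP//B3LYP-D3(BJ)/def2-SVP in the gas phase.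

That figure treats every vibration as harmonic. In the treatment of low modes after Grimme, the entropy of each vibration lies between that of a harmonic oscillator and that of a free rotor, closer to the rotor the softer the vibration, while zero-point energy and enthalpy stay harmonic. Applied to this saddle point it yields a barrier of 26.5 kcal/mol in free energy (low modes after Grimme, 1 atm) above the separated molecules at ωB97M-V/def2-TZVP//B3LYP-D3(BJ)/def2-SVP in the gas phase. The standard state remains to be chosen, and the harmonic treatment then has a barrier of 24.1 kcal/mol in free energy (harmonic, 1 M) above the separated molecules at ωB97M-V/def2-TZVP//B3LYP-D3(BJ)/def2-SVP in the gas phase. With both changes made, the step shows a barrier of 24.6 kcal/mol in free energy (low modes after Grimme, 1 M) above the separated molecules at ωB97M-V/def2-TZVP//B3LYP-D3(BJ)/def2-SVP in the gas phase.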